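The ring of atoms in which the bonds change has six members at the saddle point of the reaction `CC(C)O/[CH:9]=[CH:1]/[CH2:6][O:4][CH:2]=[CH2:8]>>CC(C)O[C@H:9]([CH2:8][CH:2]=[O:4])[CH:1]=[CH2:6]`, and the calculation gives that saddle point the shape of a chair. The step is a Claisen rearrangement. The reactant itself is an open chain, and it reads as follows. An isopropoxy group stands on C9, C9 carries a double bond to C1, and C1 is joined to the methylene carbon C6. C6 is joined to the ether oxygen O4, O4 to C2, and C2 carries a double bond to the terminal methylene carbon C8. Two atoms, C6 and O4, therefore separate the two double bonds. The ends of this stretch are C8 and C9, and these are the atoms that meet: C8-C9 forms. On the far side of the stretch, O4-C6 breaks. The remaining four bonds keep their atoms and change in order. C2-O4 rises to a double bond, and C2 and O4 become the aldehyde group. C6-C1 rises to a double bond, and C1 and C6 become a terminal vinyl group. C8-C2 drops to a single bond, and C1-C9 drops to a single bond. Every one of the five bonds along the stretch thus changes, and the new bond makes six changes in all. The isopropoxy group keeps its link to C9 on both sides of the arrow. In the product, which is again an open chain, C9 bears four different groups: the isopropoxy group, a hydrogen, the vinyl group and the methylene carbon C8, which leads on to the aldehyde carbon C2. Reactant and product are isomers, and neither carries a formal charge. How high does the saddle point of this reorganisation stand?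

No structure was relaxed in a solvent: each number there rests on single points at the gas-phase geometries and is set against the gas phase; energies are electronic, at B3LYP-D3(BJ)/def2-SVP, the barrier counted from the minimum at the reactant end of the path; 0.5 kcal/mol or less counts as about the same. For this rearrangement the calculation gives a barrier of 26.0 kcal/mol in the gas phase. In acetonitrile the conductor-like model lowers the barrier by 2.0 kcal/mol and SMD lowers it by 1.8 kcal/mol. In toluene the conductor-like model lowers the barrier by 1.1 kcal/mol and SMD lowers it by 1.1 kcal/mol. In the conductor-like model the barrier comes out 0.9 kcal/mol lower in acetonitrile than in toluene. Charges are IAO charges. The labelled atoms are C9, C1, C6, O4, C2 and C8 of the drawn chain: at them C8-C9 forms, O4-C6 breaks, C2-O4 and C6-C1 rise to double bonds, and C8-C2 and C1-C9 drop to single bonds. Signs aside, the labelled atoms bear 0.33 e more charge at the transition state than at the reactant end of the path. Take 100 steps computed alike whose labelled atoms bear over 0.10 e more charge, signs aside, at the transition state: acetonitrile in the conductor-like model lowers the barrier in 64 of them, leaves it about the same in 20 and raises it in 16; this step is among the 64 with the lower barrier; in SMD acetonitrile lowers this step's barrier.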